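`CC[C:5](=[O:8])/[C:7](c1ccoc1)=[C:6](/C)[O:3][C:1](C)=O`

An acetyl group on the oxygen O3, a methyl group on C6, a furan ring on C7 and an ethyl group on the carbonyl carbon C5 stand around the reacting atoms in the structures as drawn: `CC[C:5](=[O:8])/[C:7](c1ccoc1)=[C:6](/C)[O:3][C:1](C)=O>>CC/[C:5]([O:8][C:1](C)=O)=[C:7](\c1ccoc1)[C:6](C)=[O:3]`.

The step drawn here, read from left to right, is a 1,5-shift of an acyl group between the two oxygens of an enol ester of a 1,3-dicarbonyl compound.

In the reactant, C7 and C6 are joined by a double bond. C6 carries its methyl group and the oxygen O3, and O3 links it to the acetyl carbon C1, which bears a methyl group and a carbonyl oxygen of its own. C7 carries the furan ring and is joined by a single bond to C5, the ketone carbon, whose oxygen O8 is doubly bonded and carries no further group. The oxygens O3 and O8 are thus connected through the three-carbon chain C6, C7, C5, and C1 stands on one end of this chain. The furan is a five-membered ring with one oxygen. It is attached through a ring carbon that is not adjacent to that oxygen, and none of its bonds changes in the reaction as drawn.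

In the step, O3-C1 breaks and the new bond O8-C1 forms, so the acetyl group passes from one end of the chain to the other. The remaining changes lie in the chain: C6-O3 rises to a double bond, O8-C5 drops to a single bond, C5-C7 rises to a double bond and C7-C6 drops to a single bond. New in the product are the ketone at C6, whose carbonyl oxygen is O3, and the enol ester at C5, whose oxygen O8 bears the acetyl group.

On geometries from B3LYP-D3(BJ)/def2-SVP throughout: electronic energies in the gas phase, with barriers from the reactant at its lowest located minimum. At B3LYP/def2-SVP this step's barrier is 12.5 kcal/mol, at B3LYP-D3(BJ)/def2-SVP 12.2 kcal/mol: a move by -0.3 kcal/mol. In its class, 208 steps computed alike, the same change comes to -0.1 kcal/mol in the median and to between -1.8 kcal/mol and +0.3 kcal/mol in eight of ten: this step lies inside that span. Between B3LYP/def2-SVP and B3LYP-D3(BJ)/def2-SVP the class's median move is small, -0.1 kcal/mol: on a next step of this class computed alike it is the allowance that counts: 1.7 kcal/mol around the barrier at B3LYP/def2-SVP with the median added, as in eight of ten or more of these steps. This step's own sum, 12.4 kcal/mol, misses its barrier at B3LYP-D3(BJ)/def2-SVP by 0.2 kcal/mol: within the allowance; taken as it is, the barrier at B3LYP/def2-SVP misses that at B3LYP-D3(BJ)/def2-SVP by 0.3 kcal/mol; this step is one of the 208 steps counted.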